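Exam question: what does "the barrier" of the step below mean, and which numbers can be quoted for its one saddle point?

In `COC(=O)[C:1]1=[CH:9]C(=O)C=CC1=O`, C1 carries the ester group and is bonded to a ring carbonyl group, while C9 carries a hydrogen and is bonded to the other ring carbonyl group; both atoms belong to a six-membered ring. In `C[C:3]#[N+:4][O-:7]`, C3 carries a methyl group and is bonded to N4, which has the formal positive charge, and O7 has the formal negative charge. The step as drawn is `C[C:3]#[N+:4][O-:7].COC(=O)[C:1]1=[CH:9]C(=O)C=CC1=O>>COC(=O)[C@:1]12C(=O)C=CC(=O)[C@H:9]1[O:7][N:4]=[C:3]2C`. Two bonds form, C3-C1 and O7-C9, while C1-C9 drops to a single bond and C3-N4 drops to a double bond. C1, C3, N4, O7 and C9 make up a new ring of five atoms. As drawn, from left to right, this step is a 1,3-dipolar cycloaddition of a nitrile oxide to an alkene.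

How high does the saddle point stand, and how does that height depend on the kind of energy and on the zero of the count?

Start from the bare electronic energy. Unless something else is named, an energy here is an electronic energy at ωB97M-V/def2-TZVP on geometries from B3LYP-D3(BJ)/def2-SVP in the gas phase, and a barrier is counted from the separated molecules. The saddle point has a barrier of 5.8 kcal/mol above the separated molecules, in electronic energy at ωB97M-V/def2-TZVP//B3LYP-D3(BJ)/def2-SVP in the gas phase.

Each further kind of energy is a rung on a ladder. The first rung is a barrier of 6.7 kcal/mol above the separated molecules, in electronic energy with zero-point energy at ωB97M-V/def2-TZVP//B3LYP-D3(BJ)/def2-SVP in the gas phase. The barrier, counted from the separated molecules, moves by 0.9 kcal/mol, which counts as about the same, when electronic energy with zero-point energy takes the place of electronic energy at B3LYP-D3(BJ)/def2-SVP in the gas phase. The second rung is a barrier of 6.0 kcal/mol above the separated molecules, in enthalpy at ωB97M-V/def2-TZVP//B3LYP-D3(BJ)/def2-SVP in the gas phase. The third rung is a barrier of 19.4 kcal/mol above the separated molecules, in free energy (harmonic, 1 atm) at ωB97M-V/def2-TZVP//B3LYP-D3(BJ)/def2-SVP in the gas phase. The barrier, counted from the separated molecules, rises by 13.6 kcal/mol when free energy (harmonic, 1 atm) takes the place of electronic energy at B3LYP-D3(BJ)/def2-SVP in the gas phase. The fourth rung is a barrier of 19.7 kcal/mol above the separated molecules, in free energy (low modes after Grimme, 1 atm) at ωB97M-V/def2-TZVP//B3LYP-D3(BJ)/def2-SVP in the gas phase.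

The standard state of a free energy for dissolved species is the reference concentration at which every species is taken to be present. Under that convention stand a barrier of 17.5 kcal/mol above the separated molecules, in free energy (harmonic, 1 M) at ωB97M-V/def2-TZVP//B3LYP-D3(BJ)/def2-SVP in the gas phase and a barrier of 17.8 kcal/mol above the separated molecules, in free energy (low modes after Grimme, 1 M) at ωB97M-V/def2-TZVP//B3LYP-D3(BJ)/def2-SVP in the gas phase.

From where is the barrier counted? The other starting point gives a barrier of 15.1 kcal/mol above the complex of the two partners, in electronic energy at ωB97M-V/def2-TZVP//B3LYP-D3(BJ)/def2-SVP in the gas phase. Beside it stands a barrier of 16.6 kcal/mol above the complex of the two partners, in free energy (harmonic, 1 M) at ωB97M-V/def2-TZVP//B3LYP-D3(BJ)/def2-SVP in the gas phase.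

How far apart do the two zeros lie? Counted from the complex of the two partners the barrier in electronic energy at B3LYP-D3(BJ)/def2-SVP in the gas phase is 12.4 kcal/mol higher than counted from the separated molecules. One caution: in a basis of this size each partner borrows the other's basis functions once the two are close, which lowers the complex and the transition state by a few kcal/mol against the separated molecules (basis-set superposition).

Where does the step lead? The path has a reaction energy between the minima at the two ends of the path, in electronic energy at B3LYP-D3(BJ)/def2-SVP in the gas phase that comes to -22.7 kcal/mol. It also has a reaction energy between the minima at the two ends of the path, in electronic energy at ωB97M-V/def2-TZVP//B3LYP-D3(BJ)/def2-SVP in the gas phase that comes to -32.5 kcal/mol.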